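Here is the step on the board today: `C1(c2c3n(cc(F)c(c3C)N3C[C@@H]4COC[C@@]4(C3)C[NH2+:8][C@@:7](Oc3ccccc3)(OC(C)(C)C)[O-:11])c(c(c2)C(=O)O)=O)CC1.c1[c:1](=[O:9])[nH:4]ccc1>>C1N(C[C@]2(C[NH:8][C@:7](OC(C)(C)C)(Oc3ccccc3)[OH:11])[C@H]1COC2)c1c(cn2c(c(cc(C3CC3)c2c1C)C(=O)O)=O)F.c1cc[n:4][c:1](c1)[OH:9]`. The forecaster thought of the charges in the substrate at once. The forecaster judged that a tetrahedral adduct with separated charges should be highly unfavourable in the gas phase.

Now read the drawing with me. What sits on C7? You find O11 with its negative charge, a phenoxy group, a tert-butoxy group and N8, and N8 carries H8, a second hydrogen and the positive charge. And the pyridone? Its N4 carries H4, and its C1 carries O9. Compare the two sides and you see that two bonds form, O11-H4 and H8-O9, and that two break, N8-H8 and N4-H4. In kind, the step is a proton relay via 2-pyridone that turns a zwitterionic tetrahedral adduct into the neutral form.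

What would you make of that with only the structures in front of you? The forecaster reasoned that O11 should be very basic, even with two oxygen substituents on C7. The forecaster argued that the ammonium next to it should be acidic. The forecaster concluded that collapsing this charge separation should be strongly downhill, and that the transition state should be early. The forecaster assumed that no cost of bringing the partners together would enter the barrier. The forecaster thought that zero-point loss in the moving protons could shrink the barrier in free energy further.

And the two protons? The forecaster reasoned that H4 should move first, since O11 should be the stronger base here. The forecaster pictured H4 largely on O11 in the transition state, with the pyridone resembling a pyridonate. The forecaster reasoned that O9 of that pyridonate should be strongly basic and should pull H8 from N8. That second transfer was thought to be the event that the saddle point mainly describes. The forecaster expected N8-H8 to be clearly stretched, with H8 short of a finished bond to O9. The forecaster expected O11-H4 to be close to a finished hydroxyl bond.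

What does the calculation say? The origin of both energies and geometries is the neural network potential OrbMol v2. Barriers count from the path's first minimum, as gas-phase free energy (Grimme's treatment of low modes, 298 K, 1 atm); in that minimum the molecules lie together as one complex.

How do the two sides compare? The calculation shows a reaction energy that comes to -3.0 kcal/mol between the path's two minima, where the products remain together as one complex. And how high is the climb? This step has a 1.4 kcal/mol barrier, and the blind forecast of 3.0 kcal/mol for the barrier lies 1.6 kcal/mol over the calculated value. Only one starting conformer and arrangement of the partners was followed.

Now look at the transition state itself. GFN2-xTB gave the Wiberg bond orders.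

What of the bond between N8 and H8? The computation shows N8-H8 measuring 1.06 Å at the path's start and N8-H8 measuring 1.34 Å in the transition structure. The guess of 1.25 Å for N8-H8 is 0.09 Å shorter than the calculated value.

Set the two breaking bonds side by side: N4-H4 at the transition state, 1.14 Å, is shorter than N8-H8, 1.34 Å. Among the bond orders you read N8-H8 with a bond order of 0.37 in the transition state and N4-H4 with a bond order of 0.62. For the two bonds that form you read H8-O9 with a bond order of 0.49 and O11-H4 with a bond order of 0.26. So H8 is further along than H4 at the saddle, and the guess that H4 moves first does not hold. Two bonds to carbon belong here as well: C7-O11 with a bond order of 1.19 and O9-C1 with a bond order of 1.30.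

Where does H8 stand on the pyridone side? The computed structures have H8-O9 measuring 1.17 Å at the saddle point and H8-O9 measuring 0.99 Å at the path's product end.

That leaves the bond that H4 forms with O11 on the substrate side. The computation gives O11-H4 at 1.00 Å at the path's end and O11-H4 measuring 1.38 Å at the saddle. The guess of 1.07 Å for O11-H4 is 0.31 Å shorter than the calculated value. The potential stands in for ωB97M-V/def2-TZVPD. A shift fitted to DFT on like steps lowered the energy of the saddle point by three tenths of a kcal/mol.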